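What does "the barrier" of this step mean, `Cl[C:3]#[CH:8].C[B:2](Cl)[Cl:4]>>C[B:2](Cl)/[CH:8]=[C:3](/Cl)[Cl:4]`, when one saddle point can be quoted as several different numbers?

Let us begin with the bonds. C8-B2 forms and C3-Cl4 forms, while B2-Cl4 breaks. The triple bond C8-C3 drops to a double bond. Read both sides of the arrow and you can see where each atom goes: B2 keeps its methyl group and its other chlorine and takes on C8, the carbon that carries the hydrogen, and Cl4 moves from boron to C3, which already holds a chlorine. As drawn, from left to right, this step is a haloboration of an alkyne, boron and the halogen adding to one side over four centres.

Now the questions. How high is the saddle point on the way from `C#CCl` and `CB(Cl)Cl` to `CB(Cl)C=C(Cl)Cl`? Does that height stay put when we count it in another kind of energy? What becomes of it when the same geometries are taken to other levels? And where does the step end?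

One convention comes ahead of any number: read every energy as electronic energy at ωB97M-V/def2-TZVP on geometries from B3LYP-D3(BJ)/def2-SVP in the gas phase unless the sentence names something else, and every barrier as measured from the separated molecules. The calculation assigns this saddle point a barrier above the separated molecules, in electronic energy at ωB97M-V/def2-TZVP//B3LYP-D3(BJ)/def2-SVP in the gas phase that comes to 18.2 kcal/mol. That is our starting point, the bare electronic energy.

Let us walk through the kinds of energy, one at a time, on this same saddle point. Zero-point energy comes in next, and the step then has a barrier above the separated molecules, in electronic energy with zero-point energy at ωB97M-V/def2-TZVP//B3LYP-D3(BJ)/def2-SVP in the gas phase that comes to 18.9 kcal/mol. The enthalpy of activation is the difference in enthalpy between the saddle point and the separated molecules, the heat taken up at constant pressure on the way there. For that quantity the calculation has a barrier above the separated molecules, in enthalpy at ωB97M-V/def2-TZVP//B3LYP-D3(BJ)/def2-SVP in the gas phase that comes to 18.1 kcal/mol. Free energy is next, where the step carries a barrier above the separated molecules, in free energy (harmonic, 1 atm) at ωB97M-V/def2-TZVP//B3LYP-D3(BJ)/def2-SVP in the gas phase that comes to 30.4 kcal/mol. The low modes can be handled another way, and the step then has a barrier above the separated molecules, in free energy (low modes after Grimme, 1 atm) at ωB97M-V/def2-TZVP//B3LYP-D3(BJ)/def2-SVP in the gas phase that comes to 30.5 kcal/mol.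

The standard state is the last thing to vary. With harmonic modes the step has a barrier above the separated molecules, in free energy (harmonic, 1 M) at ωB97M-V/def2-TZVP//B3LYP-D3(BJ)/def2-SVP in the gas phase that comes to 28.5 kcal/mol. With the other treatment of the low modes it has a barrier above the separated molecules, in free energy (low modes after Grimme, 1 M) at ωB97M-V/def2-TZVP//B3LYP-D3(BJ)/def2-SVP in the gas phase that comes to 28.6 kcal/mol.

Now hold the geometries fixed and change only the level. On the geometries optimised at B3LYP-D3(BJ)/def2-SVP, the saddle point's and those of the minima on both sides, the barrier in electronic energy above the separated molecules in the gas phase comes to 14.4 kcal/mol at B3LYP-D3(BJ)/def2-SVP, 13.1 kcal/mol at B3LYP-D3(BJ)/6-31G(d), 19.6 kcal/mol at M06-2X/6-311+G(d,p), 20.1 kcal/mol at ωB97X-D/def2-TZVP and 18.2 kcal/mol at ωB97M-V/def2-TZVP. Each of these can be set against the level that produced the geometries. Taking them in turn, in electronic energy in the gas phase, the change from B3LYP-D3(BJ)/def2-SVP to B3LYP-D3(BJ)/6-31G(d)//B3LYP-D3(BJ)/def2-SVP lowers the barrier, counted from the separated molecules, by 1.3 kcal/mol. Then, in electronic energy in the gas phase, the change from B3LYP-D3(BJ)/def2-SVP to M06-2X/6-311+G(d,p)//B3LYP-D3(BJ)/def2-SVP raises the barrier, counted from the separated molecules, by 5.2 kcal/mol. And finally, in electronic energy in the gas phase, the change from B3LYP-D3(BJ)/def2-SVP to ωB97X-D/def2-TZVP//B3LYP-D3(BJ)/def2-SVP raises the barrier, counted from the separated molecules, by 5.7 kcal/mol.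

Where does the path end, once the saddle point is passed? The step has a -18.6 kcal/mol reaction energy between the minima at the two ends of the path, in electronic energy at ωB97M-V/def2-TZVP//B3LYP-D3(BJ)/def2-SVP in the gas phase. The step shows a -20.4 kcal/mol reaction energy between the minima at the two ends of the path, in electronic energy at B3LYP-D3(BJ)/def2-SVP in the gas phase.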